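In `CC[N:4]=[N+:3]=[N-:9].CCO[C:5](C)=[CH2:7]>>CCO[C@@:5]1(C)[N:9]=[N:3][N:4](CC)[CH2:7]1`, the new bonds are N4-C7 and N9-C5, and N4-N3 and C7-C5 each drops to a single bond. As drawn, from left to right, this step is a 1,3-dipolar cycloaddition of an azide to an alkene. The azide is ethyl azide, a chain of three nitrogens in which N4 bears the ethyl group, N3 carries the formal positive charge and the terminal N9 carries the formal negative charge. The alkene has its double bond between C7, a methylene end, and C5, which bears a methyl group and an ethoxy group attached through oxygen. The ethyl-bearing nitrogen is thereby joined to the methylene end, and the terminal nitrogen to the carbon with the methyl and ethoxy groups. The product is a ring of five atoms, running C5, N9, N3, N4, C7. In it, N4 has three single bonds, to the ethyl carbon, N3 and C7. C5 carries four different groups, namely the ethoxy group, the methyl group, N9 and C7, and is drawn as one configuration. The formal charges of the azide are absent from the product. Each barrier stands above the separated molecules; a solvent model enters by single points alone, on the geometries optimised in the gas phase; all barriers rest on electronic energies from B3LYP-D3(BJ)/def2-SVP. From the gas phase to a conductor-like polarizable continuum model of toluene this step's barrier goes from 19.6 kcal/mol to 20.6 kcal/mol, a shift of +1.0 kcal/mol with the change of medium. Among the steps counted for the class, 759 in all, the median shift of the barrier is +0.9 kcal/mol; eight of ten lie between +0.4 kcal/mol and +1.6 kcal/mol; this step is one of the counted; it lies within that span. Turning to a further step of this class, its barrier in the gas phase plus 0.9 kcal/mol stands for the one in the conductor-like model of toluene; the margin that goes with the estimate is 0.7 kcal/mol, the span's greatest distance from the median; that margin is on the change of medium alone; at 0.7 kcal/mol the margin is over half of the median's 0.9 kcal/mol: the rule says which way the barrier shifts rather than how far. With this step's own numbers the rule reads 19.6 kcal/mol plus 0.9 kcal/mol, or 20.5 kcal/mol; in the conductor-like model of toluene the calculation finds 20.6 kcal/mol; the gap, 0.1 kcal/mol, lies inside the margin; the barrier in the gas phase, left as it is, lies 1.0 kcal/mol from the value computed in the conductor-like model of toluene.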